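The reactant `C[C:8](=[O:6])O[CH:3](C)[N:4]=O` is an acetate ester. Its carbonyl carbon C8 carries a methyl group, the carbonyl oxygen O6 and the ester oxygen. That ester oxygen leads to C3, a carbon that bears one hydrogen, a methyl group and the nitroso nitrogen N4. The product `C[CH:3]1O[C:8]1(C)[O:6][N:4]=O` keeps the ester oxygen between C3 and C8, and in it a ring of three atoms is drawn.

Which bonds have to change for that? C3-C8 forms. N4-O6 forms. C3-N4 breaks. C8-O6 drops to a single bond. The nitroso group thus moves from carbon to the former carbonyl oxygen and ends as a nitrite ester on C8. At the transition state the reacting atoms C3, N4, O6 and C8 form a ring of four atoms.

What would one expect from the structures alone? The forecaster reasoned that the bond from C3 to nitrogen is weak. It reasoned that the neighbouring oxygen would support the carbon fragment left behind, and that the loosened nitroso fragment would be stable by itself. The forecaster therefore expected C3-N4 to stretch before C3-C8 closes. It pictured a path in two stages, a dissociative stretch that would be succeeded by recombination and ring closure. The forecaster thought that giving up the carbonyl group for a small ring would be costly, so that the transition state should be late. The barrier was expected to come from the near cleavage of the weak bond plus the cost of the ring-forming geometry.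

Two conventions are needed for the walk along the path. For everything in kcal/mol, energies are given in electronic energy at B3LYP-D3(BJ)/def2-SVP in the gas phase, unless something else is named, and a barrier is counted from the minimum at the reactant end of the path. For the bonds, bond orders are Wiberg bond orders in the IAO basis.

Where do the four reacting atoms stand at the start of the stretch? The calculation finds that at 1% of the stretch of the path in which the bonds change the electronic energy at B3LYP-D3(BJ)/def2-SVP in the gas phase is 29.9 kcal/mol above the minimum at the reactant end of the path, with C3-C8 at 2.29 Å (bond order 0.01), N4-O6 at 2.53 Å (0.02), C3-N4 at 1.77 Å (0.80).

The next thing to look at is the top of the path, with the same three distances and bond orders. There, at 58% of that stretch the energy is 68.2 kcal/mol, with C3-C8 at 1.77 Å (bond order 0.50), N4-O6 at 1.99 Å (0.36), C3-N4 at 2.35 Å (0.29).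

How high is the top? The path's own level yields a barrier of 68.2 kcal/mol in electronic energy above the minimum at the reactant end of the path at B3LYP-D3(BJ)/def2-SVP in the gas phase. A single-point energy on the same geometries gives a barrier of 75.1 kcal/mol in electronic energy above the minimum at the reactant end of the path at ωB97M-V/def2-TZVP//B3LYP-D3(BJ)/def2-SVP in the gas phase. Against the first of these, the blind forecast of 43.0 kcal/mol for the barrier in electronic energy above the minimum at the reactant end of the path at B3LYP-D3(BJ)/def2-SVP in the gas phase came out 25.2 kcal/mol too low.

Now the place of the saddle point among the bond changes. The blind forecast that the transition state would be late does not hold: judged by how far the bond changes have come, the transition state is central.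

Does the path pause on the way? The forecast that the path would run in two stages does not hold: the path has a single stage.

As for the sequence of cleavage and ring closure, the forecast that C3-N4 would change before C3-C8 along the path has the numbers leaning in its favour: they put C3-N4 ahead, though not by enough on every measure for a firm call.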